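What can be read off the drawings before any number is asked for? The hydrogen member is `C[CH:8]([N:4]=O)[CH2:9][CH3:6]>>C[CH:8]=[CH2:9].O=[N:4][CH3:6]`, and the methyl member is `C[C:8](C)([N:4]=O)[CH2:9][CH3:6]>>C[C:8](C)=[CH2:9].O=[N:4][CH3:6]`. In both, C8 bears the nitroso nitrogen N4, a methyl group and the methylene carbon C9, and C9 bears the terminal methyl carbon C6. The position that varies is the remaining place on C8, filled by hydrogen in one reactant and by a methyl group in the other. The changed group sits directly on an atom that gives up a bond. Between reactant and products C6-N4 forms, C9-C6 breaks and C8-N4 breaks, and the four reacting atoms make a ring of four at the saddle point.

What would one expect from that alone? The forecaster pictured C8 as a carbon turning electron-poor while the nitroso group departs. It reasoned that an added alkyl group should stabilise such a carbon and should weaken its bond to nitrogen in the reactant. The forecaster argued that the alkene being made would gain from its extra substituent, and that part of this gain should be felt at the saddle point. On all counts the methyl member was expected to have the lower barrier.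

What has to be fixed before an energy means anything? The convention: unless something else is named, an energy here is an electronic energy at B3LYP-D3/TZVP in the gas phase, and a barrier is counted from the reactant as the data set optimised it on its own. The energies are the RGD1 data set's own, at B3LYP-D3/TZVP; the set assigned each saddle point to its reaction with a trained classifier and reports no path followed from any of them at a DFT level; bond orders and charges are ours, at B3LYP-D3(BJ)/def2-SVP on the data set's geometries. On which member it is: the blind forecast that the methyl member would have the lower barrier holds: the barrier in electronic energy at B3LYP-D3/TZVP in the gas phase (above the reactant as the data set optimised it on its own) for the hydrogen member, 65.9 kcal/mol, is higher than that for the methyl member, 64.1 kcal/mol. The calculation gives the difference directly: the barrier in electronic energy at B3LYP-D3/TZVP in the gas phase (above the reactant as the data set optimised it on its own) of the methyl member lies 1.8 kcal/mol below that of the hydrogen member. On its size: the blind forecast of 3.0 kcal/mol for the gap by which the methyl member would lie below the other, both barriers taken in electronic energy at B3LYP-D3/TZVP in the gas phase (above the reactant as the data set optimised it on its own), came out 1.2 kcal/mol too large, which counts as a hit.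

What has to be known about the saddle points themselves? The meaning of the quantities comes next: charges are IAO charges and bond orders are Wiberg bond orders in the IAO basis, at B3LYP-D3(BJ)/def2-SVP on the data set's geometries. The group stands on C8. The bond to ask about is C8-N4, and the calculation finds that the share of its change in bond order that C8-N4 has made at the transition state of the hydrogen member, 29%, is smaller than that at the transition state of the methyl member, 39%. How does this bond stand beside the others in each ring? In the calculation, at the transition state of the hydrogen member, C8-N4 is less advanced than C9-C6, and at the transition state of the hydrogen member, C6-N4 is further along than C8-N4. The calculation also finds that at the transition state of the methyl member, C8-N4 is less advanced than C9-C6. What charge does C8 carry? The calculation finds that the charge on C8 at the transition state of the hydrogen member, -0.05 e, is more negative than that at the transition state of the methyl member, 0.08 e. What of the remaining bonds and atoms? The calculation finds that the two members are about the same in the share of its change in bond order that C6-N4 has made, the share of its change in bond order that C9-C6 has made, the charge on C6, the charge on C9 and the charge on N4, all at the transition state. On position, the transition state is central in both members. What do the two sides of the step say? The calculation finds that the reaction energy in electronic energy at B3LYP-D3/TZVP in the gas phase (between the molecules of the two sides, each as the data set optimised it on its own) for the hydrogen member, 24.1 kcal/mol, is higher than that for the methyl member, 22.5 kcal/mol.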